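`C=C[C:9]#[N+:3][O-:7].C[C@H](Br)[CH:4]=[O:5]`

A vinyl group sits on C9 of the nitrile oxide, and a carbon bearing bromine, a methyl group and a hydrogen stands next to C4 of the aldehyde, in the step drawn as `C=C[C:9]#[N+:3][O-:7].C[C@H](Br)[CH:4]=[O:5]>>C=C[C:9]1=[N:3][O:7][C@H:4]([C@H](C)Br)[O:5]1`. The step drawn here, read from left to right, is a 1,3-dipolar cycloaddition of a nitrile oxide to a carbonyl group. The nitrile oxide, `C=C[C:9]#[N+:3][O-:7]`, has a triple bond between C9 and N3; N3 carries a formal positive charge, and O7, bonded to it, a formal negative charge. The aldehyde, `C[C@H](Br)[CH:4]=[O:5]`, has a stereocentre at the carbon beside its carbonyl group; C4 holds a hydrogen and is joined to the carbonyl oxygen O5 by a double bond. The product, `C=C[C:9]1=[N:3][O:7][C@H:4]([C@H](C)Br)[O:5]1`, is one neutral molecule with a five-membered ring made of C9, N3, O7, C4 and O5. New on the product side are C9-O5 and O7-C4: two bonds form, and as drawn none breaks. The triple bond C9-N3 is drawn as a double bond in the product, and O5-C4 drops to a single bond. N3 and O7 carry no formal charge on the product side. C4 is a new stereocentre, drawn with a defined configuration, bearing hydrogen, O5, O7 and the bromine-bearing carbon. The comparison is of electronic energies in the gas phase; each reaction energy is taken between the separate, relaxed molecules of the two sides; the two levels differ in how the energy is computed, not in the structures: the geometries are those of B3LYP-D3(BJ)/def2-SVP. This step's reaction energy is -35.2 kcal/mol at B3LYP-D3(BJ)/def2-SVP and -43.2 kcal/mol at ωB97M-V/def2-TZVP; the shift is -8.0 kcal/mol. In this class, with 73 steps counted, the median shift is -7.9 kcal/mol and eight of ten fall between -9.0 kcal/mol and -6.8 kcal/mol; this step is among those counted and lies inside that span. For a further step of this class, the estimate of the reaction energy at ωB97M-V/def2-TZVP is the value at B3LYP-D3(BJ)/def2-SVP less 7.9 kcal/mol, usually to within 1.1 kcal/mol, that span's farthest reach from its median; what the margin covers is the shift's spread among the counted steps, not the error of either level. On this step: -35.2 kcal/mol less 7.9 kcal/mol gives -43.1 kcal/mol, where ωB97M-V/def2-TZVP gives -43.2 kcal/mol; the two values lie 0.1 kcal/mol apart, inside the margin.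

How often such an estimate holds was counted on some computed cases of the class; for further cases it may hold less often.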